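`O=C(C(F)(F)F)[C@H:2]1[CH:5]=[CH:9][CH2:8]1>>O=C(C(F)(F)F)/[CH:2]=[CH:5]/[CH:9]=[CH2:8]`

`c1ccc(C[C@H:2]2[CH:5]=[CH:9][CH2:8]2)cc1>>c1ccc(C/[CH:2]=[CH:5]/[CH:9]=[CH2:8])cc1`

The two reactions drawn here belong to one class: read from left to right, each is an electrocyclic ring opening of a cyclobutene.

One group separates the two structures: the trifluoroacetyl member carries a trifluoroacetyl group on C2, and the benzyl member carries a benzyl group on that atom. The trifluoroacetyl group is joined to C2 through its carbonyl carbon, which also bears a trifluoromethyl group. The benzyl group is joined to C2 through its methylene carbon, which also bears a phenyl ring. Each reactant has a four-membered carbon ring with one substituent. The ring runs from C2 through C5, C9 and C8 back to C2; C5-C9 is its double bond, C8 is a methylene carbon, and C2 is a stereocentre that holds one hydrogen. In both reactions C2-C8 breaks. C2-C5 rises to a double bond, C9-C8 rises to a double bond, and C5-C9 drops to a single bond. The varied group stands directly on C2, a reacting atom that loses a bond, and no bond inside the group changes as drawn. Each product is an open chain of C2, C5, C9 and C8, with C8 as a terminal methylene and the double bond C2-C5 drawn trans. The trifluoroacetyl member gives a dienyl ketone, and the benzyl member gives a diene linked to its phenyl ring through a methylene carbon.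

Both media are asked on one set of geometries, optimised in the gas phase; a barrier means, for both members, the height above the reactant at its lowest located minimum; every barrier below is an electronic energy at B3LYP-D3(BJ)/def2-SVP; a gap is called only where it is larger than 1.0 kcal/mol.

In the gas phase one finds a barrier of 30.2 kcal/mol for the trifluoroacetyl member and of 33.4 kcal/mol for the benzyl member, a gap of 3.2 kcal/mol with the trifluoroacetyl member as the lower.

The barriers in a conductor-like polarizable continuum model of toluene are 29.6 kcal/mol for the trifluoroacetyl member and 33.2 kcal/mol for the benzyl member: the two lie 3.6 kcal/mol apart, and the trifluoroacetyl member has the lower barrier.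

From the gas phase to the conductor-like model of toluene the trifluoroacetyl member's barrier moves by -0.6 kcal/mol and the benzyl member's by -0.2 kcal/mol; the gap between the two, counted as the benzyl member's barrier less the trifluoroacetyl member's, changes from +3.2 kcal/mol to +3.6 kcal/mol, by 0.4 kcal/mol.

Taking the counted pairs of the class together, 177 pairs of 120 reactions, barriers move by 0.1 kcal/mol in the median, gaps by 0.1 kcal/mol, each taken without its sign; in eight of ten pairs the gap moves by 0.2 kcal/mol at most; where the gap is called in the gas phase, in 110 pairs, the order holds in the conductor-like model of toluene in 108, turns in none and is too close to call in 2; the count holds this pair too.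

As for a further pair of this class, carry the gap over from the gas phase to the conductor-like model of toluene unchanged and allow 0.2 kcal/mol, which covers eight cases of ten; against a gap's 0.1 kcal/mol, a barrier's own median move is 0.1 kcal/mol: no more; these numbers leave aside how near the continuum model comes to the truth.

The gap of this pair moves by 0.4 kcal/mol, which lies beyond the 0.2 kcal/mol of eight in ten; the order of the two holds, with the trifluoroacetyl member the lower in the gas phase as in the conductor-like model of toluene.

How often such an estimate holds was counted on some computed cases of the class; for further cases it may hold less often.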